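`OC1C[CH2:7][N:14]1[OH:11].[NH:8]=[CH2:9]>>OC(C[CH2:7][CH2:9][NH2:8])[N:14]=[O:11]` is the first reaction of this case, and `C[N:10]=[CH2:12].C=[CH:4][N:6](N)O>>C=[CH:4][N:10](C)[CH2:12][N:6](N)O` is the second reaction. When the opening of a hydroxylated four-membered nitrogen ring by an imine and the shift of a vinyl group from one nitrogen to the nitrogen of another imine are each read in electronic energy and then in free energy, does the same reaction stand the higher in both readings?

Take the ring compound of the first reaction, `OC1C[CH2:7][N:14]1[OH:11]`. Its ring is four-membered: the nitrogen N14, the methylene carbon C7, an unlabelled methylene carbon, and a carbon bearing a hydroxyl group, which closes back onto N14. Outside the ring, N14 carries the oxygen O11, and O11 bears the hydrogen H11. The imine of this reaction, `[NH:8]=[CH2:9]`, is the plain one: the methylene carbon C9 is doubly bonded to N8, and N8 bears one hydrogen. Hydrogens in this reaction sit on the ring carbons, on the two hydroxyl oxygens and on both atoms of the imine.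

The changes can be read atom by atom. C7-N14 breaks, and the ring opens. C9-C7 forms, joining the imine carbon to the former ring methylene. O11-H11 breaks and N8-H11 forms, which passes the hydrogen H11 from oxygen to the imine nitrogen. N14-O11 rises to a double bond, and C9-N8 drops to a single bond. Traced around the reacting atoms, C7, N14, O11, H11, N8 and C9 form a ring of six atoms at the transition state. The product is an open chain of four carbons. At one end of the chain, C9 bears the new amino group of N8. At the other end stands the carbon that bore the ring hydroxyl group; it keeps that group and now also carries a nitroso group made of N14 and O11. The ring and the imine are gone, and an amine and a nitroso group have taken their place.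

The second reaction starts from an imine with a methyl group on nitrogen, `C[N:10]=[CH2:12]`: the methylene carbon C12 is doubly bonded to N10, and N10 carries the methyl group. The other reactant, `C=[CH:4][N:6](N)O`, is an open molecule. Its nitrogen N6 bears an amino group, a hydroxyl group and a vinyl group, the vinyl group being attached through its inner carbon C4. Hydrogens here sit on the methyl group, on C12, on the vinyl carbons, on the amino nitrogen and on the hydroxyl oxygen.

Here N6-C4 breaks, N10-C4 forms and C12-N6 forms, while C12-N10 drops to a single bond. The vinyl group has passed from N6 to N10. Traced around the reacting atoms, C12, N6, C4 and N10 form a ring of four atoms at the transition state. In the product N10 is a tertiary amine nitrogen bearing the methyl group, the vinyl group and C12, and C12 is a methylene bridge to N6. The amino and hydroxyl groups stay on N6, and the vinyl group keeps its carbon-carbon double bond.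

Side by side, the drawings share a motif. Each reaction spends the carbon-nitrogen double bond of an imine. In each, the imine carbon ends up bonded to an atom of the other reactant, and the imine nitrogen takes up something that stood elsewhere at the start: a hydrogen in the first reaction, a vinyl group in the second reaction. The differences are just as plain. The first reaction opens a ring and turns a nitrogen-oxygen single bond into the double bond of a nitroso group. The second reaction begins with an open molecule and leaves its nitrogen-oxygen bond as it was. Every atom in both drawings is neutral, on both sides of the arrow.

Across the two drawings, one or more of the bonds that form or break in the first reaction end at a hydrogen atom, in the second reaction none does; both start from two molecules and end as one; the two are paired because their electronic barriers lie within 5.0 kcal/mol, their heavy atoms within three, they share no molecule and are not of one class.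

Each barrier is counted from the separated molecules; all stand at ωB97M-V/def2-TZVP on geometries from B3LYP-D3(BJ)/def2-SVP in the gas phase. Temperature 298.15 K; zero-point and thermal terms from a frequency calculation at B3LYP-D3(BJ)/def2-SVP.

From electronic energy to free energy, the first reaction's barrier in kcal/mol reads 52.7 (electronic energy), 52.2 (zero-point energy added), 51.1 (enthalpy), 63.9 (free energy, harmonic, 1 atm), 62.2 (free energy, low modes after Grimme, 1 M).

The barrier of the second reaction, kind by kind, in kcal/mol: 51.3 (electronic energy), 52.7 (with zero-point energy), 51.6 (enthalpy), 65.5 (free energy, harmonic, 1 atm), 63.7 (free energy, low modes after Grimme, 1 M).

Moving the standard state from 1 atm to 1 M lowers both free-energy barriers by 1.9 kcal/mol at 298.15 K (RT ln 24.46): in each reaction two molecules become one saddle point. Apart from the standard state, the last step moves the first reaction's barrier by +0.2 and the second's by +0.1 kcal/mol: the low modes' treatment after Grimme.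

The first reaction's barrier is the higher by 1.4 kcal/mol in electronic energy and the lower by 1.5 kcal/mol in free energy (low modes after Grimme, 1 M): the two have changed places. Step by step, the first reaction's barrier less the second's changes by -1.9 with zero-point energy, by 0.0 on the way to enthalpy, by -1.1 on the way to free energy and by +0.1 kcal/mol in the last step; a plus raises the first reaction's barrier against the second's. The largest of the four parts is that of zero-point energy; in 57 of every 100 pairs of this kind (a hydrogen at the changing bonds in one reaction alone; both from two molecules to one) chosen as this one is, computed alike, in which one step leads at all, the same step leads. Zero-point energy shifts the first reaction's barrier by -0.5 and the second reaction's by +1.4 kcal/mol; the lower of the two steps is the first reaction's.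

O11-H11, a bond that breaks, sits on the nitrogen N14 of the four-membered ring, in the hydroxyl group that stands outside the ring in the drawing. Before anything changes the first reaction has ten bonds to hydrogen as drawn, the second eleven. The first reaction has ten modes above 2,500 cm-1 in the two separate molecules and nine at the saddle point; the second has eleven and eleven; in both the first count equals the number of bonds to hydrogen atoms; O11-H11, the one bond to hydrogen that breaks in the first reaction, stands beside one such mode that is missing at its saddle point; the second reaction has no bond to hydrogen that breaks and keeps every such mode.

The modes above 2,500 cm-1 move the first reaction's barrier by -5.2 and the second's by -0.6 kcal/mol: the first reaction's part is the lower; all other modes together move the first's by +4.7 and the second's by +2.0 kcal/mol. What the modes above 2,500 cm-1 take in the first reaction, all other modes together about give back. As in 67 of 100 pairs of this kind, the reaction with a hydrogen among the atoms whose bonds form or break has the lower zero-point step; this share is counted over all pairs of the kind, and asks only which zero-point step is the lower.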